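Begin at the reactant end of the path, before any bond has started to change. You have the whole step in front of you: `C[C@:2]1(C2OCCO2)[CH2:1][O:9][C:4]1=O>>C[C:2](C1OCCO1)=[C:4]=O.[CH2:1]=[O:9]`. As drawn, from left to right, this step is a [2+2] cycloreversion of a beta-lactone to a ketene and a carbonyl compound.

What is the reactant? It is a beta-lactone, and its ring is four-membered. Walk round that ring atom by atom: C2, then C1, then O9, then C4, and back to C2. What does each atom look like as drawn? C1 is a methylene carbon, with two hydrogens and no other substituent. O9 is the ring oxygen, bonded to C1 on one side and to C4 on the other. C4 is the carbonyl carbon of the lactone, and its carbonyl oxygen stands outside the ring. C4 bears no further group.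

And C2? It is a quaternary carbon, drawn as a stereocentre. Beyond its ring neighbours C1 and C4, it bears a methyl group and a dioxolane ring. That second ring is five-membered, with two oxygen atoms and three carbon atoms, and it joins C2 through the carbon that stands between both oxygen atoms. So each of those oxygen atoms is two bonds from C2. All the substitution of the lactone ring is therefore on C2.

Which bonds change? Two bonds break: C2-C1 and O9-C4. These two share no atom, so the ring comes apart into two fragments. The remaining two ring bonds stay in place and change their order: C2-C4 rises to a double bond, and C1-O9 rises to a double bond.

What do you have at the product end? C2, C4 and the carbonyl oxygen make up the ketene `C[C:2](=[C:4]=O)C1OCCO1`, with the methyl group and the dioxolane ring still on C2. In the ketene C2 is a doubly bonded carbon with three neighbours, and the stereocentre is gone. C1 and O9 leave as formaldehyde, `C=O`.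

Now you have both ends of the path. Where between them does the saddle point lie?

A bond's progress is the share made of its change in Wiberg bond order from end to end of the path; the energies, electronic, in the gas phase, at B3LYP-D3(BJ)/def2-SVP, count from the minimum at the reactant end of the path. The barrier comes to 57.1 kcal/mol, the reaction energy to +31.2 kcal/mol. The saddle point has C2-C1 at 2.19 Å (bond order 0.34) and O9-C4 at 1.96 Å (bond order 0.31). The 143 steps of its class, computed alike, have a median of 62% for how far the two breaking bonds have come at the saddle point, and eight of ten lie between 55% and 68%; here it is 68% on the mean: this step lies at the upper edge of that span, within a point of its end. These steps split at their median reaction energy, +25.4 kcal/mol: the less uphill half has its saddle points at a median of 57%, the other half at 65%: in this class the bonds have come less far at the saddle points of the less uphill steps; this step is of the more uphill half. The 87 classes computed alike, cut in three by their median reaction energies: in the most downhill third (-107.9 kcal/mol to -31.5 kcal/mol) the classes' saddle points lie at a median of 27%, in the middle third at 39%, in the third at the uphill end (-9.5 kcal/mol to +39.7 kcal/mol) at 51%; this step's class, at +25.4 kcal/mol, is of the last third; for related steps textbooks know this direction, the more downhill the earlier the saddle point, as the Hammond postulate. On a next step of this step's class allow for 7 points to either side of the class's median: eight of ten or more of its steps lie within that; less far the less uphill that next step is.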